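Start with what hangs on the reacting atoms. In fluoroketene, `O=[C:7]=[CH:5]F`, the end carbon C5 carries a fluorine and one hydrogen, and it is double-bonded to the central carbon C7. C7 has no hydrogen and no other substituent: its two neighbours are C5 and a terminal oxygen, with a double bond to each. In cyclobutanecarbaldehyde, `C1CC([CH:8]=[O:4])C1`, the formyl carbon C8 carries one hydrogen, is double-bonded to the oxygen O4, and has a cyclobutane ring as its third neighbour. So the fluorine sits directly on a reacting carbon, and the cyclobutane ring is attached directly to the other reacting carbon.

As drawn, the whole change reads `O=[C:7]=[CH:5]F.C1CC([CH:8]=[O:4])C1>>O=[C:7]1[C@H:5](F)[C@@H:8](C2CCC2)[O:4]1`. The two molecules join in this one step. C5-C8 forms, linking the end carbon of the ketene to the formyl carbon, and C7-O4 forms, linking the central carbon of the ketene to the aldehyde oxygen. C5-C7 drops to a single bond, and C8-O4 drops to a single bond.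

The product, `O=C1O[C@H](C2CCC2)[C@H]1F`, is a four-membered cyclic ester.

Going round its ring, C7 is bonded to C5, C5 to C8, C8 to O4, and O4 back to C7. C7 is now the carbonyl carbon of the ester and keeps its terminal oxygen as a double-bonded oxygen outside the ring. O4 is the ring oxygen. The fluorine stays on C5, along with its hydrogen, and the cyclobutane ring stays on C8, along with the former formyl hydrogen. C5 and C8 are both drawn as stereocentres in the product.

For this reaction's class there is a card, counted over 36 reactions that we computed ourselves; as drawn, each is a [2+2] cycloaddition of a ketene with a carbonyl compound to a beta-lactone, and each has a path that joins its two ends; all of them pair a monosubstituted ketene with an aliphatic aldehyde, and vary in the group on the ketene's end carbon and in the group that bears the formyl group. A barrier counts from the separated molecules; all energies are electronic, at ωB97M-V/def2-TZVP//B3LYP-D3(BJ)/def2-SVP in the gas phase. Eight of ten barriers of the card lie between 11.7 kcal/mol and 22.3 kcal/mol; the median is 17.1 kcal/mol. As an estimate for a member left out, the median of the others has a mean absolute error of 3.3 kcal/mol; for 44% of the members it lies within two kcal/mol. For this reaction the estimate, the median of the other members, is 17.2 kcal/mol. The barrier from the calculation itself is 10.5 kcal/mol. This barrier lies under the lower end of the span in which eight of ten of the card's barriers lie. The estimate came out 6.7 kcal/mol too high, a miss larger than the card's mean error of 3.3 kcal/mol. At the saddle point, C5-C8: between 2.17 Å and 2.48 Å in eight of ten of the card's reactions, 2.29 Å by the card's estimate, 2.49 Å in the calculation; C7-O4: between 1.66 Å and 1.99 Å in eight of ten of the card's reactions, 1.88 Å by the card's estimate, 1.75 Å in the calculation. Judged by how far the bond changes have come, the transition state is early.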